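Which bonds does the step `Fc1ccccc1/[CH:8]=[CH:1]/[CH2:4][O:6][C:5](C(Cl)(Cl)Cl)=[NH:7]>>Fc1ccccc1[C@@H:8]([NH:7][C:5](C(Cl)(Cl)Cl)=[O:6])[CH:1]=[CH2:4]` make and break, and what sits at its reacting atoms?

N7-C8 has to be made and O6-C4 has to be broken. The step drawn here, read from left to right, is a [3,3]-sigmatropic rearrangement of an allylic imidate to an amide (the Overman type).

The reactant, `[NH:7]=[C:5]([O:6][CH2:4]/[CH:1]=[CH:8]/c1ccccc1F)C(Cl)(Cl)Cl`, is an imidate with an open chain of six reacting atoms: N7, C5, O6, C4, C1, C8. N7 carries one hydrogen and is double-bonded to C5. C5 also bears a trichloromethyl group and is joined by a single bond to O6. O6 is attached to the methylene carbon C4, which is bonded to C1. C1 and C8 share a carbon-carbon double bond, drawn trans, with one hydrogen on each. C8 carries an aromatic ring with a fluorine on the ring carbon next to the point of attachment.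

The product, `[CH2:4]=[CH:1][C@H:8]([NH:7][C:5](=[O:6])C(Cl)(Cl)Cl)c1ccccc1F`, is an amide. C5-O6 rises to a double bond, the carbonyl of the amide, and N7-C5 drops to a single bond. O6 now has C5 as its sole partner, and N7 has C5, C8 and its one hydrogen as neighbours. At the other end of the chain, C4-C1 rises to a double bond and C1-C8 drops to a single bond, with C4 as the methylene end of a vinyl group. C8 now holds four different groups: a hydrogen, N7, the fluorinated aromatic ring and the vinyl group. It is a stereocentre, drawn with one configuration.

The two levels differ in how the energy is computed, not in the structures: the geometries are those of B3LYP-D3(BJ)/def2-SVP; by reaction energy is meant the difference between the reactant and the product, each at its lowest located minimum; the energies are electronic, in the gas phase. This step's reaction energy is -16.1 kcal/mol at B3LYP-D3(BJ)/def2-SVP and -15.0 kcal/mol at ωB97M-V/def2-TZVP, a shift of +1.1 kcal/mol. Over 279 counted steps of this class, shifts run from +0.6 kcal/mol to +4.7 kcal/mol in eight cases of ten, with a median of +2.6 kcal/mol; this step is among those counted and lies inside that span. For a further step in this class, its reaction energy at B3LYP-D3(BJ)/def2-SVP plus 2.6 kcal/mol stands for the one at ωB97M-V/def2-TZVP; 2.1 kcal/mol is the margin (how far that span reaches from its median); that margin is on the change of level alone. This step by the rule: -16.1 kcal/mol plus 2.6 kcal/mol comes to -13.5 kcal/mol; at ωB97M-V/def2-TZVP the calculation gives -15.0 kcal/mol, a gap of 1.5 kcal/mol, inside the margin.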